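`c1c(c(NC(n2cnc(n2)N)=O)ccc1-c1cc(OC)c([c:1]c1)N(C[CH:3]=[CH2:7])C(=O)n1cnc(n1)N)OC`

Two bonds concern you in this reaction, C7-C1 and C7-C3: `c1c(c(NC(n2cnc(n2)N)=O)ccc1-c1cc(OC)c([c:1]c1)N(C[CH:3]=[CH2:7])C(=O)n1cnc(n1)N)OC>>c1cc(c(cc1-c1c[c:1]2[CH2:7][CH:3]CN(c2c(OC)c1)C(=O)n1cnc(n1)N)OC)NC(=O)n1nc(nc1)N`. C7-C1 forms, and C7-C3 becomes a single bond. What breaks? As drawn, no bond does. As drawn, the step is a six-membered ring closure by an aryl radical onto an allyl group.

Now look at what sits on the reacting atoms. C1 is a ring carbon carrying the open valence, and its neighbour on one side bears the nitrogen of the allyl group. C7 is the terminal methylene of that allyl group, C3 is its inner carbon, and one methylene links C3 to the nitrogen. That nitrogen also carries a carbonyl group with an aminotriazole ring on it. The other aryl ring and its substituents are drawn unchanged. In the product, the open valence stands on C3.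

So what do you need to ask? How long is the forming bond at the saddle point? The optimised structure shows a C7-C1 separation of 2.33 Å at the transition state. And what about C7-C3? For this bond, the calculation returns C7-C3 measuring 1.32 Å at the start of the path, and next to it a C7-C3 distance of 1.34 Å in the transition structure. Then come a C7-C1 distance of 1.51 Å in the path's last minimum and a C7-C3 distance of 1.49 Å in the path's last minimum.

Now for the energies, and here is the setting: gas-phase electronic energy, with barriers measured from the starting minimum. The energies and geometries are those of OrbMol v2, which is a neural network potential. What is the barrier? The calculation gives a barrier of 4.2 kcal/mol. Where does the step finish? The computed step has a -39.9 kcal/mol reaction energy from the first minimum to the last. The path was traced from a single initial conformer. The potential was fitted to ωB97M-V in def2-TZVPD.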